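Which groups sit at the reacting atoms of `C[N+:7](C)([O-:4])[CH2:8]/[CH:3]=[CH:9]/c1cccc(Cl)c1>>C[N:7](C)[O:4][C@H:9](c1cccc(Cl)c1)[CH:3]=[CH2:8]`?

The step drawn here, read from left to right, is a [2,3]-Meisenheimer rearrangement of an allylic amine oxide.

N7 carries a formal positive charge and four groups: two methyl groups, the oxygen O4 with a formal negative charge, and the methylene carbon C8. The atoms run in a chain O4, N7, C8, C3, C9, so the two atoms that are to be joined stand at its ends. C3 bears one hydrogen and is joined to C9 by a trans double bond. C9 bears one hydrogen and a phenyl ring with chlorine at its meta position.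

Which bonds change between these labelled atoms? C9-O4 forms and C8-N7 breaks. C3-C8 rises to a double bond, and C9-C3 drops to a single bond.

What is new in the product `[CH2:8]=[CH:3][C@H:9]([O:4][N:7](C)C)c1cccc(Cl)c1`? C9 is now a stereocentre that bears O4, the chlorophenyl ring, a hydrogen and a vinyl group, with C8 as its terminal methylene. N7 is a neutral nitrogen, and the molecule has no formal charges.

Electronic energies in the gas phase, barriers from the reactant at its lowest located minimum; both levels on geometries from B3LYP-D3(BJ)/def2-SVP.

10.2 kcal/mol at B3LYP/def2-SVP, 9.3 kcal/mol at B3LYP-D3(BJ)/def2-SVP: this step's barrier moves by -0.9 kcal/mol between the two.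

The median move among 91 steps of its class computed alike is -0.5 kcal/mol; the middle eight tenths reach from -1.2 kcal/mol to +0.2 kcal/mol: this step lies inside that span.

Little comes from the class's median move, -0.5 kcal/mol, so look to the allowance; take what B3LYP/def2-SVP gives for the barrier of a next step computed alike, add the class's median, and the result estimates the B3LYP-D3(BJ)/def2-SVP barrier within an allowance of 0.7 kcal/mol: eight of ten or more of the steps counted came within the allowance.

Left as it stands, this step's 10.2 kcal/mol at B3LYP/def2-SVP lies 0.9 kcal/mol from its barrier at B3LYP-D3(BJ)/def2-SVP; counting the median in, the sum is 9.7 kcal/mol, the distance 0.4 kcal/mol: within the allowance.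

This step belongs to the 91 steps counted. This step's barrier is better taken from ωB97M-V/def2-TZVP, which on the same geometries gives 20.3 kcal/mol.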